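As drawn, `Cc1ccccc1[C:4]1=[CH:9][C:6](=[O:3])[C:7](=[O:2])[O:1]1` has a five-membered ring of O1, C4, C9, C6 and C7, with carbonyl groups on C6 and C7 and an aryl ring on C4. That aryl ring carries a methyl group at the position next to its link to C4. The second member, `c1ccc([C:4]2=[CH:9][C:6](=[O:3])[C:7](=[O:2])[O:1]2)c(C2OCCO2)c1`, has a 1,3-dioxolan-2-yl group at that position and is otherwise identical.

The step as drawn is `Cc1ccccc1[C:4]1=[CH:9][C:6](=[O:3])[C:7](=[O:2])[O:1]1>>Cc1ccccc1[C:4]([CH:9]=[C:6]=[O:3])=[O:1].[C-:7]#[O+:2]`. O1-C7 breaks and C7-C6 breaks. C7 departs with O2 as carbon monoxide, C7-O2 rises to a triple bond, O1-C4 rises to a double bond, C6-C9 rises to a double bond and C9-C4 drops to a single bond. The group that was changed stands on none of these atoms: two aryl carbons lie between it and C4.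

The forecaster reasoned that the 1,3-dioxolan-2-yl group would twist the aryl ring further out of the plane of the five-membered ring than the methyl group would. The forecaster expected this twist to cost the reactant some conjugation and so bring it closer to the transition state. It reasoned that the two ether oxygens would sit close enough to C4 to help that carbon through space as it turned electron poor. The forecaster concluded that the 1,3-dioxolan-2-yl member would have the lower barrier, and it guessed a size for the gap.

Unless something else is named, barriers are counted from the reactant at its lowest located minimum and given in electronic energy, in the gas phase, at ωB97M-V/def2-TZVP//B3LYP-D3(BJ)/def2-SVP. As for the two members, the blind forecast that the 1,3-dioxolan-2-yl member would have the lower barrier does not hold: the barrier in electronic energy above the reactant at its lowest located minimum at ωB97M-V/def2-TZVP//B3LYP-D3(BJ)/def2-SVP in the gas phase for the 1,3-dioxolan-2-yl member, 29.1 kcal/mol, is higher than that for the methyl member, 27.8 kcal/mol. In the calculation, the barrier in electronic energy above the reactant at its lowest located minimum at ωB97M-V/def2-TZVP//B3LYP-D3(BJ)/def2-SVP in the gas phase of the methyl member lies 1.3 kcal/mol below that of the 1,3-dioxolan-2-yl member. The blind forecast of 1.5 kcal/mol for the gap by which the 1,3-dioxolan-2-yl member would lie below the other, both barriers taken in electronic energy above the reactant at its lowest located minimum at ωB97M-V/def2-TZVP//B3LYP-D3(BJ)/def2-SVP in the gas phase, came out 2.8 kcal/mol too large.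

Now the transition states. The group stands on the aryl ring attached to C4. The bonds to ask about are O1-C7, which starts at the neighbour of C4, and then C7-C6. Bond orders are Wiberg bond orders in the IAO basis and charges are IAO charges, at B3LYP-D3(BJ)/def2-SVP. The two members are about the same in the O1-C7 distance, the C7-C6 distance, the charge on O1, the charge on C7 and the charge on C6, all at the transition state. Each member has its own pair of bonds to compare: at the transition state of the methyl member, C7-C6 is less advanced than O1-C7, and at the transition state of the 1,3-dioxolan-2-yl member, C7-C6 is less advanced than O1-C7. Along the path, the transition state is late in both members.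

At the end of the step stand the open chain and carbon monoxide, and there the reaction energy in electronic energy between the separate, relaxed molecules of the two sides at ωB97M-V/def2-TZVP//B3LYP-D3(BJ)/def2-SVP in the gas phase for the 1,3-dioxolan-2-yl member, 14.4 kcal/mol, and that for the methyl member, 14.1 kcal/mol, are about the same. Back at the barriers, the barrier in electronic energy above the reactant at its lowest located minimum at B3LYP-D3(BJ)/def2-SVP in the gas phase for the 1,3-dioxolan-2-yl member, 29.9 kcal/mol, is higher than that for the methyl member, 28.7 kcal/mol.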